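`CCC[CH2:1][CH2:8][S@:5](C)=[O:7]`

A methylsulfinyl group sits on C8, the end carbon of an unbranched chain of five carbons, and the neighbouring carbon C1 carries a propyl group and two hydrogens, one of them named H1: `CCC[CH2:1][CH2:8][S@:5](C)=[O:7]>>CCC[CH:1]=[CH2:8].C[S:5][OH:7]`.

As drawn, from left to right, this step is a sulfoxide syn elimination.

What does the sulfur carry on the left? S5 is bonded to C8, to a methyl group and to the oxygen O7, and it is drawn with a defined configuration. O7 is bonded to S5 alone and bears no hydrogen. C8 carries two hydrogens besides its bonds to C1 and S5.

Which atoms take part, and how are they linked? Five atoms do: H1, C1, C8, S5 and O7. In the reactant they stand in an open chain, with H1 on C1, C1 on C8, C8 on S5 and S5 on O7. The propyl group on C1 and the methyl group on S5 lie outside this chain, and each keeps its place from left to right.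

Which bonds change? The H1-C1 bond breaks, and the C8-S5 bond breaks. The H1-O7 bond forms. C1-C8 rises to a double bond, and S5-O7 drops to a single bond. One molecule on the left gives two on the right, all in the same step.

What does each reacting atom bear on the right? In the alkene `CCC[CH:1]=[CH2:8]`, C1 bears the propyl group and one hydrogen, and C8 is a methylene end. In the sulfenic acid `C[S:5][OH:7]`, S5 bears the methyl group and O7, and O7 bears the former H1.

Gas phase, electronic energies, barriers from the reactant at its lowest located minimum; the geometries come from B3LYP-D3(BJ)/def2-SVP. +1.8 kcal/mol: by so much this step's barrier moves from B3LYP/def2-SVP, 23.5 kcal/mol, to B3LYP-D3(BJ)/def2-SVP, 25.3 kcal/mol. Of its class 48 steps are computed alike: for them that move has a median of +0.7 kcal/mol, and eight of ten lie between -0.3 kcal/mol and +1.4 kcal/mol: this step lies over the upper end of that span. Add the class's median to a barrier at B3LYP/def2-SVP: in eight of ten or more of these steps the sum lay within 1.0 kcal/mol of the barrier at B3LYP-D3(BJ)/def2-SVP; on a next step of the class allow for as much. For this step the sum did not come within the allowance: 24.2 kcal/mol, 1.1 kcal/mol from its barrier at B3LYP-D3(BJ)/def2-SVP; taken as it is, the barrier at B3LYP/def2-SVP misses that at B3LYP-D3(BJ)/def2-SVP by 1.8 kcal/mol; this step is one of the 48 steps counted. B3LYP-D3(BJ)/def2-SVP puts this step's barrier too low: on the same geometries ωB97M-V/def2-TZVP gives 36.1 kcal/mol.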